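Nothing has to form and two bonds have to break in `c1ccc(-c2ccc3[c:5]([C:8](=[O:6])[O-:3])[n:10][o:1][c:4]3c2)nc1>>[O:6]=[C:8]=[O:3].c1ccc(-c2ccc([C:5]#[N:10])[c:4]([O-:1])c2)nc1`: C8-C5 and N10-O1. The order of bonds already there changes too: C5-N10 ends as the triple bond of the cyano group, and O3-C8 and O6-C8 end as the two double bonds of carbon dioxide. The reactant carries a five-membered ring fused to a benzene ring, and a pyridine ring is bonded to that benzene ring. The carboxylate stands on C5, the ring carbon bonded to N10, and C8 is its carbon. The formal negative charge starts on the carboxylate and ends on O1, which stays bonded to C4. As drawn, from left to right, this step is a Kemp decarboxylation, in which a 1,2-benzisoxazole-3-carboxylate loses carbon dioxide as the N-O bond breaks, drawn as one step.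

Two breaks are drawn in the same step, so what has to be known is how the path runs and how stretched each bond is at its saddle point. The path runs in one stage. The calculation starts from C8-C5 measuring 1.53 Å at the reactant end of the path and N10-O1 measuring 1.40 Å. The saddle point has C8-C5 at 1.81 Å and N10-O1 at 2.12 Å at the transition state. Stretching alone leaves open how much of each bond is gone. Charges are IAO charges and bond orders are Wiberg bond orders in the IAO basis, at B3LYP-D3(BJ)/ma-def2-SVP (with p functions on hydrogen). The bond order of N10-O1 at the transition state, 0.36, is smaller than that of C8-C5, 0.50. N10-O1 has covered 67% of the way to its product bond order at the transition state, while C8-C5 has covered 46% of the way to its product bond order. Along the path C8-C5 lags behind N10-O1. The saddle point also has a bond order of 2.14 for C5-N10 at the transition state and a bond order of 1.66 for O3-C8.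

Where does this structure lie between reactant and product? The two breaking bonds have made 56% of their change in bond order on average, and this is a central transition state. For the coupling of the two breaks, the optimised structure has a synchronicity of 0.81 at the transition state. And has the charge begun to reach O1? The calculation places -0.21 e on O1 at the reactant end of the path, then -0.52 e on O1 at the transition state.

How high is the climb, and where does the step end? What follows is free energy (harmonic, 1 M) at PBE0-D3(BJ)/def2-TZVP on geometries from B3LYP-D3(BJ)/ma-def2-SVP (with p functions on hydrogen) in a conductor-like polarizable continuum model of acetonitrile, with each barrier counted from the minimum at the reactant end of the path, wherever nothing else is named; the geometries were optimised in that medium too. The climb comes out as a barrier of 21.7 kcal/mol at PBE0-D3(BJ)/def2-TZVP//B3LYP-D3(BJ)/ma-def2-SVP (with p functions on hydrogen) in a conductor-like polarizable continuum model of acetonitrile, in free energy (harmonic, 1 M), above the minimum at the reactant end of the path. The step closes with a reaction energy of -27.2 kcal/mol at PBE0-D3(BJ)/def2-TZVP//B3LYP-D3(BJ)/ma-def2-SVP (with p functions on hydrogen) in a conductor-like polarizable continuum model of acetonitrile, in free energy (harmonic, 1 M), between the minima at the two ends of the path.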